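`CC[C:9](C)(/[N:3]=[CH:1]/O)[NH2:5]`

Notes to self on the amino shift. The ring in which the bonds change is C1, N3, C9 and N5: at the saddle point these four reacting atoms close a ring of four.

Read it off the structures. The reactant is `CC[C:9](C)(/[N:3]=[CH:1]/O)[NH2:5]`. C9 is the quaternary carbon: it carries an ethyl group, a methyl group, the amino nitrogen N5 and the imine nitrogen N3. N3 is doubly bonded to C1, and C1 carries a hydrogen and a hydroxyl group. The product is `CC/[C:9](C)=[N:3]/[CH:1](O)[NH2:5]`. There N5 sits on C1, beside the hydroxyl group, and C9 keeps its ethyl and methyl groups and N3.

So the amino group walks from one carbon to the other across N3. C1-N5 forms. C9-N5 breaks. C1-N3 drops to a single bond. C9-N3 rises to a double bond. The carbon skeleton and the hydroxyl group are untouched, and N5 keeps both of its hydrogens as drawn. One bond made, one bond lost, and the double bond moved to the other side of N3, all in the same step.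

What I want to have at hand later: how high is the saddle point above the reactant, what does the reaction energy come to, and how do these numbers differ when other levels are applied to the same set of optimised structures?

Convention for everything below: the level is B3LYP-D3(BJ)/def2-SVP in the gas phase and the energies are given in electronic energy, unless something else is named; a barrier is counted from the minimum at the reactant end of the path.

Starting with the level that found the geometries, the calculation gives a 57.9 kcal/mol barrier in electronic energy above the minimum at the reactant end of the path at B3LYP-D3(BJ)/def2-SVP in the gas phase. For the two ends of the path it comes to a 4.6 kcal/mol reaction energy in electronic energy between the minima at the two ends of the path at B3LYP-D3(BJ)/def2-SVP in the gas phase.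

Next, single points on those structures, beginning with the level whose name lacks the dispersion term. Here the saddle point stands at a 58.1 kcal/mol barrier in electronic energy above the minimum at the reactant end of the path at B3LYP/def2-SVP//B3LYP-D3(BJ)/def2-SVP in the gas phase. As for the difference, in electronic energy in the gas phase, the change from B3LYP-D3(BJ)/def2-SVP to B3LYP/def2-SVP//B3LYP-D3(BJ)/def2-SVP moves the barrier, counted from the minimum at the reactant end of the path, by 0.2 kcal/mol, which counts as about the same. The two minima are separated by a 3.7 kcal/mol reaction energy in electronic energy between the minima at the two ends of the path at B3LYP/def2-SVP//B3LYP-D3(BJ)/def2-SVP in the gas phase.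

Then the remaining level, again as single points. The computed value is a 58.1 kcal/mol barrier in electronic energy above the minimum at the reactant end of the path at M06-2X/def2-TZVP//B3LYP-D3(BJ)/def2-SVP in the gas phase. Between the minima I note a 3.9 kcal/mol reaction energy in electronic energy between the minima at the two ends of the path at M06-2X/def2-TZVP//B3LYP-D3(BJ)/def2-SVP in the gas phase. For the barrier against the geometry's own level, in electronic energy in the gas phase, the change from B3LYP-D3(BJ)/def2-SVP to M06-2X/def2-TZVP//B3LYP-D3(BJ)/def2-SVP moves the barrier, counted from the minimum at the reactant end of the path, by 0.2 kcal/mol, which counts as about the same.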